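The reaction as drawn, `[CH2:9]=[CH:4][CH:2]=[O:5].CCO[CH:7]=[CH2:8]>>CCO[C@@H:7]1[O:5][CH:2]=[CH:4][CH2:9][CH2:8]1`, has an aldehyde group next to a vinyl group in one molecule and an ethoxy group on a vinyl group in the other. As drawn, from left to right, this step is a hetero-Diels-Alder reaction of a heterodiene with an alkene. The heterodiene is acrolein, `[CH2:9]=[CH:4][CH:2]=[O:5]`: a chain of four heavy atoms, C9, C4, C2 and O5, with a carbon-carbon double bond between the methylene end C9 and C4, a single bond from C4 to C2, and the aldehyde's carbon-oxygen double bond between C2 and O5. C9 bears two hydrogens, while C4 and C2 bear one each. The alkene is ethyl vinyl ether, `CCO[CH:7]=[CH2:8]`: C7 carries the ethoxy oxygen and one hydrogen, and C8 is a methylene end with two hydrogens. The ethoxy group thus stands directly on a reacting atom, and no bond of its ethyl part changes. Two bonds form: C9-C8 forms between the two methylene ends, and O5-C7 forms between the aldehyde oxygen and the carbon that bears the ethoxy group. In the same step C9-C4 drops to a single bond, C8-C7 drops to a single bond and C2-O5 drops to a single bond, while C4-C2 rises to a double bond. The product, `CCO[C@@H:7]1[O:5][CH:2]=[CH:4][CH2:9][CH2:8]1`, is a six-membered ring with O5 as its ring oxygen and a new carbon-carbon double bond between C2 and C4; C7 now bears the ethoxy group, one hydrogen and O5, and is a stereocentre as drawn. Gas phase, electronic energies, barriers from the separated molecules; the geometries come from B3LYP-D3(BJ)/def2-SVP. From B3LYP-D3(BJ)/def2-SVP to ωB97M-V/def2-TZVP this step's barrier goes from 11.0 kcal/mol to 18.6 kcal/mol: by +7.6 kcal/mol. Among the 153 steps of its class computed alike the median move is +7.1 kcal/mol; between +6.2 kcal/mol and +8.0 kcal/mol lie eight of ten: this step lies inside that span. For a next step of this class computed alike: add the class's median to the barrier at B3LYP-D3(BJ)/def2-SVP and allow for 0.9 kcal/mol: so near the sum came to the barrier at ωB97M-V/def2-TZVP in eight of ten or more of these steps. This step's own sum, 18.1 kcal/mol, misses its barrier at ωB97M-V/def2-TZVP by 0.5 kcal/mol: within the allowance.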